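At the reactant end of the path, before any bond has started to change, the species is a single open-chain cation, and the step as drawn runs `CO[C+:8]([CH:2]=[CH2:5])[C:1](OC)=[CH2:9]>>CO[C:8]1=[C:1](OC)[CH2:9][CH2:5][CH+:2]1`. As drawn, from left to right, this step is a 4 pi electrocyclic ring closure of a pentadienyl cation.

Read along its backbone, the reactant is a chain of five carbons in the order C5, C2, C8, C1, C9. C5 is a methylene end, double-bonded to C2, which carries one hydrogen. C2 is joined by a single bond to C8, the carbon with the formal positive charge. C8 bears a methoxy group and is joined by a single bond to C1. C1 bears another methoxy group and is double-bonded to C9, the other methylene end. The two methoxy groups thus sit on the neighbouring carbons C8 and C1, and the chain carries no other substituent. The two carbons that meet, C5 and C9, each carry two hydrogens and nothing else beyond their chain neighbours.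

The step joins these two ends. C5-C9 is the one bond that forms, and no bond breaks. C5-C2 drops to a single bond, and C1-C9 drops to a single bond. Closing C5 to C9 links the ends of the chain, so a five-membered ring stands in the product `CO[C:8]1=[C:1](OC)[CH2:9][CH2:5][CH+:2]1`, with C8, C1, C9, C5 and C2 as its ring atoms in that order. C9 and C5 are adjacent methylene carbons of this ring. The drawn double bond of the ring lies between C8 and C1, the two carbons that bear the methoxy groups. The formal positive charge, drawn on C8 in the reactant, is drawn on C2 in the product, and C2 still carries its one hydrogen. C2 stands next to C8 in the ring, and C8 holds its methoxy group at both ends of the step. How far along the path from this reactant to this product does the saddle point lie?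

Energies are electronic, at B3LYP-D3(BJ)/def2-SVP in the gas phase, counted from the minimum at the reactant end of the path; how far a bond has come means the share made of its change in Wiberg bond order between the path's two ends. The step has a barrier of 11.3 kcal/mol and a reaction energy of -25.8 kcal/mol. The saddle point has C5-C9 at 2.29 Å (bond order 0.37). The forming bond has come 34% of its way at the saddle point; the 180 steps of its class computed alike show a median of 29%, eight of ten between 21% and 43%: this step lies inside that span. Of these steps the half with a reaction energy of -21.1 kcal/mol or under has its saddle points at a median of 25%, the other half at 38%: in this class the bonds have come less far at the saddle points of the more downhill steps; this step is of the more downhill half. Three classes, computed alike and ordered by their median reaction energies, each with that median and, behind it, the median of how far the bonds have come at its saddle points: 3,898 steps of the kind a Diels-Alder reaction: -35.0 kcal/mol, 35%; this step's own class, 180 steps: -21.1 kcal/mol, 29%; 210 steps of the kind an electrocyclic ring opening of a cyclobutene: -9.5 kcal/mol, 45%. On a next step of this step's class allow for 14 points to either side of the class's median: eight of ten or more of its steps lie within that; less far the more downhill that next step is.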